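`CC(=O)[C:2]#[N+:4][N-:1]C.C[C:3]#[C:5]Br`

The ring of atoms in which the bonds change holds five reacting atoms at the saddle point, C2, N4, N1, C3 and C5 read around it, in the reaction `CC(=O)[C:2]#[N+:4][N-:1]C.C[C:3]#[C:5]Br>>CC(=O)[c:2]1[n:4][n:1](C)[c:3](C)[c:5]1Br`. The step drawn here, read from left to right, is a 1,3-dipolar cycloaddition of a nitrile imine to an alkyne. One reactant, `CC(=O)[C:2]#[N+:4][N-:1]C`, offers a chain of three reacting atoms, C2, N4 and N1. C2 carries an acetyl group and is drawn with a triple bond to N4, which bears a formal positive charge. N1 is joined to N4 by a single bond as drawn, and it bears a formal negative charge and a methyl group. The other reactant, `C[C:3]#[C:5]Br`, is an alkyne with a triple bond between C3 and C5. C3 carries a methyl group and C5 a bromine atom, and neither alkyne carbon bears hydrogen. Two bonds form between the molecules. C2-C5 joins the acetyl-bearing carbon to the bromine-bearing carbon of the alkyne, and N1-C3 joins the nitrogen that bears a methyl group to the alkyne carbon that bears a methyl group. The product, `CC(=O)[c:2]1[n:4][n:1](C)[c:3](C)[c:5]1Br`, is a neutral pyrazole: a new five-membered ring of three carbon and two nitrogen atoms, with no triple bond and no formal charge as drawn. In this ring C2 bears the acetyl group, C5 the bromine atom, and C3 and N1 a methyl group each, while N4 bears no substituent and stands between C2 and N1. B3LYP-D3(BJ)/def2-SVP, gas phase, for energies, geometries and harmonic frequencies alike; in this class two molecules meet at the saddle point, and both barriers count from the separated molecules. The energy that vibrations keep at absolute zero, the zero-point energy, differs between starting point and saddle point: that difference is added. This reaction's barrier: 7.3 kcal/mol in electronic energy, 7.9 kcal/mol with zero-point energy; the correction is +0.6 kcal/mol. Four in five of 108 counted reactions of the class show a correction from +0.5 kcal/mol to +1.1 kcal/mol, median +0.8 kcal/mol. What to try on a further reaction of the class: add 0.8 kcal/mol, allow a margin of 0.3 kcal/mol; at least four cases in five stayed inside that. For this reaction the sum is 8.1 kcal/mol, the computed barrier 7.9 kcal/mol: a gap of 0.2 kcal/mol, inside the margin.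

How often such an estimate holds was counted on some computed cases of the class; for further cases it may hold less often.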